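Question: for the step `C[NH:2][c:3]1n[nH][cH:5][cH:8]1>>C[N:2]=[C:3]1[N-]N[CH+:5][CH2:8]1`, what would one forecast from the structures alone for the barrier, for the two bonds to the migrating hydrogen and for the position of the transition state, and what does the calculation give?

The forecaster thought at once of an intramolecular hydrogen shift closing a ring of four atoms. It reasoned that H2 would have to bridge N2 and C8 with only C3 between them, and it expected the pi electrons to reorganise in the same event. The forecaster judged such a shift to be geometrically awkward and electronically unfavourable. The forecaster reasoned further that the groups on the reacting atoms would add to the cost. It expected the product to give up the cyclic delocalisation of the reactant and to carry separated charges. The forecaster held that the methyl group on N2 could not make up for this. It therefore expected a product of high energy, and it expected the barrier to stand above even that, since the four-membered arrangement should add a cost of its own. From this energy balance the forecaster concluded that the transition state should look like the product. It pictured H2 closer to C8 than to N2, and it expected the forming bond to be the shorter of the two.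

What the drawings themselves show is this. The reactant is `C[NH:2][c:3]1n[nH][cH:5][cH:8]1` and the product is `C[N:2]=[C:3]1[N-]N[CH+:5][CH2:8]1`. H2 sits on the exocyclic nitrogen N2 in the reactant and on the ring carbon C8 in the product. N2-H2 breaks and C8-H2 forms. N2-C3, drawn single in the reactant, rises to a double bond. The reacting atoms N2, C3, C8 and H2 make up the ring of four atoms at the transition state. The product is drawn with a positive formal charge on C5 and a negative one on a ring nitrogen.

Now the geometry. The calculation gives N2-H2 at 1.02 Å in the reactant as the data set optimised it, and C8-H2 at 1.10 Å in the product as the data set optimised it. Between these two pictures stands the saddle point, for which the calculation gives lengths of 1.44 Å for C8-H2 and 1.45 Å for N2-H2 at the transition state.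

For the electronic side a convention is needed: the charges are IAO charges and the bond orders are of Wiberg's kind, in the IAO basis, at B3LYP-D3(BJ)/def2-SVP on the data set's geometries. The calculation finds C8-H2 with a bond order of 0.42 at the transition state and N2-H2 with a bond order of 0.42. On how far each has come: C8-H2 has made 44% of its change in bond order, and N2-H2 has made 55% of its change in bond order. For the pair: the two forming and breaking bonds have made 50% of their change in bond order on average. The skeleton around them shows N2-C3 with a bond order of 1.44, C3-C8 with a bond order of 1.05 and C5-C8 with a bond order of 1.24. The calculation also gives a synchronicity of 0.89 at the transition state. As for the charge of the hydrogen, the calculation puts 0.25 e on H2 in the reactant as the data set optimised it and 0.25 e on H2 at the transition state. The carbon that receives it carries -0.28 e on C8 in the reactant as the data set optimised it and -0.39 e on C8 at the transition state.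

Now the energies, with their convention: what follows is electronic energy with zero-point energy at B97-D3/def2-mSVP in the gas phase wherever nothing else is named, with each barrier counted from the reactant as the data set optimised it. The energies at B97-D3/def2-mSVP are those of the data set of Grambow, Pattanaik and Green; the set checked that the motion of the imaginary mode fits the bonds that change and reports no path followed down from the saddle point; bond orders, charges and any energy named at B3LYP-D3(BJ)/def2-SVP are ours, on the data set's geometries. For the forward direction the calculation gives a 77.3 kcal/mol barrier in electronic energy with zero-point energy at B97-D3/def2-mSVP in the gas phase (above the reactant as the data set optimised it). For the balance of the two sides it gives a reaction energy of 28.3 kcal/mol in electronic energy with zero-point energy at B97-D3/def2-mSVP in the gas phase (between the two sides as the data set optimised them). For the way back it gives a 49.0 kcal/mol reverse barrier in electronic energy with zero-point energy at B97-D3/def2-mSVP in the gas phase (above the product as the data set optimised it).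

The verdicts come guess by guess. On the height: the blind forecast of 70.0 kcal/mol for the barrier in electronic energy with zero-point energy at B97-D3/def2-mSVP in the gas phase (above the reactant as the data set optimised it) came out 7.3 kcal/mol too low. On the bond that forms: the blind forecast of 1.30 Å for C8-H2 at the transition state came out 0.14 Å too short, which counts as a hit. On the bond that breaks: the forecast of 1.45 Å for N2-H2 came out exactly right, which counts as a hit. On the position of the saddle point: the blind forecast that the transition state would be late does not hold: the saddle point is central.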